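`Cc1ccc(-[n:7]2[n:1][n:9][c:6](C)[n:3]2)cc1`

I start with the ring as drawn. It has five atoms: N7, N1, N9, C6 and N3. A methyl group sits on C6 in both molecules. An aryl group sits on N7, and that group is the one thing that differs. One member is `Cc1ccc(-[n:7]2[n:1][n:9][c:6](C)[n:3]2)cc1`, with a 4-methylphenyl group. The other is `Cc1nnn(-c2ccccc2Cl)n1`, with a 2-chlorophenyl group.

Now the bonds. C6-N9 breaks. N7-N1 breaks. N1 and N9 leave as `N#N`, and the other ring atoms remain as the chain in `C[C:6]#[N+:3][N-:7]c1ccc(C)cc1`. So the changed group stands on an atom that loses a bond. In the 2-chlorophenyl member, the chlorine sits on the aryl carbon next to the one bound to N7. In the 4-methylphenyl member, the methyl sits opposite that carbon.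

Before any number, I take the forecaster's view. The forecaster reasoned that N7 would take on negative charge as N7-N1 stretched. It expected the nearby chlorine to draw that charge off and the para methyl to push weakly against it. The forecaster argued that the ortho chlorine would also burden the reactant and that opening the ring would release part of that burden. The forecaster concluded that the 2-chlorophenyl member would have the lower barrier and gave a size for the gap.

Unless something else is named, an energy here is an electronic energy at ωB97M-V/def2-TZVP on geometries from B3LYP-D3(BJ)/def2-SVP in the gas phase, and a barrier is counted from the minimum at the reactant end of the path. The blind forecast that the 2-chlorophenyl member would have the lower barrier holds: the barrier in electronic energy above the minimum at the reactant end of the path at ωB97M-V/def2-TZVP//B3LYP-D3(BJ)/def2-SVP in the gas phase for the 2-chlorophenyl member, 44.7 kcal/mol, is lower than that for the 4-methylphenyl member, 47.4 kcal/mol. On the size of the gap, the blind forecast of 2.0 kcal/mol for the gap by which the 2-chlorophenyl member would lie below the other, both barriers taken in electronic energy above the minimum at the reactant end of the path at ωB97M-V/def2-TZVP//B3LYP-D3(BJ)/def2-SVP in the gas phase, came out 0.7 kcal/mol too small, which counts as a hit. Stated from one member to the other, the barrier in electronic energy above the minimum at the reactant end of the path at ωB97M-V/def2-TZVP//B3LYP-D3(BJ)/def2-SVP in the gas phase of the 4-methylphenyl member lies 2.7 kcal/mol above that of the 2-chlorophenyl member.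

Now I go to the two transition states. The group stands on N7. The bond I ask about is N7-N1. Then comes C6-N9, the other bond that breaks. Then I want the charges on C6, N7, N1 and N9. Bond orders are Wiberg bond orders in the IAO basis and charges are IAO charges, at B3LYP-D3(BJ)/def2-SVP. Member against member, the two members are about the same in the C6-N9 distance, the N7-N1 distance, the charge on C6, the charge on N7, the charge on N1 and the charge on N9, all at the transition state.

I place each saddle point on its path. The transition state is late in both members.

Then the end of the step. Each member gives dinitrogen and its open chain. At that end, the reaction energy in electronic energy between the minima at the two ends of the path at ωB97M-V/def2-TZVP//B3LYP-D3(BJ)/def2-SVP in the gas phase for the 4-methylphenyl member, 21.7 kcal/mol, is higher than that for the 2-chlorophenyl member, 18.1 kcal/mol.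

A last pair of numbers shows how far the effect hangs on the level. The calculation gives a 39.7 kcal/mol barrier in electronic energy above the minimum at the reactant end of the path at B3LYP-D3(BJ)/def2-SVP in the gas phase for the 4-methylphenyl member. The other ring comes to a 35.5 kcal/mol barrier in electronic energy above the minimum at the reactant end of the path at B3LYP-D3(BJ)/def2-SVP in the gas phase for the 2-chlorophenyl member.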